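At the reactant end of the path stands `O/[C:5](=[CH:4]/N[CH:3]=[CH2:1])[NH2:8]`, an open chain. C5 carries a hydroxyl group and the amino nitrogen N8, which holds H8. C5 is drawn with a double bond to C4, and C4 is joined through an unlabelled nitrogen to C3, which is drawn with a double bond to the terminal methylene carbon C1. The product is `[H]/[N:8]=[C:5](\O)[CH:4]1N[CH:3]1[CH3:1]`. Comparison of the two drawings gives the list of changes. H8 leaves nitrogen, so N8-H8 breaks. The same hydrogen ends on the terminal carbon, so C1-H8 forms and C1 becomes a methyl group. C4-C3 forms, and with the bridging nitrogen this closes a ring of three atoms in the product. Around these three events the chain rearranges its multiple bonds: C5-N8 rises to a double bond, C5-C4 drops to a single bond, and C3-C1 drops to a single bond. At the saddle point the reacting atoms C1, H8, N8, C5, C4 and C3 form a ring of six atoms.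

Several questions remain open. Do the hydrogen transfer and the ring closure take place in one stage or in two? Where on the path does the transition state lie? How high is the barrier?

Two conventions are needed for the walk along the path: the bond orders are of Wiberg's kind, in the IAO basis, and energies are given in electronic energy at B3LYP-D3(BJ)/def2-SVP in the gas phase, unless something else is named, and a barrier is counted from the minimum at the reactant end of the path.

The place to look on the way up is H8, between its nitrogen and the methylene carbon, and the gap between C4 and C3. In the calculation, 25% into the stretch of the path in which the bonds change, the electronic energy at B3LYP-D3(BJ)/def2-SVP in the gas phase stands at 20.0 kcal/mol above the minimum at the reactant end of the path; C1-H8 is 1.77 Å long (bond order 0.10), C4-C3 is 2.11 Å long (0.11), N8-H8 is 1.04 Å long (0.80).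

The next thing to look at is the top of the profile. The computed path has a barrier in electronic energy above the minimum at the reactant end of the path at B3LYP-D3(BJ)/def2-SVP in the gas phase that comes to 36.3 kcal/mol. A single-point energy on the same geometry yields a barrier in electronic energy above the minimum at the reactant end of the path at ωB97M-V/def2-TZVP//B3LYP-D3(BJ)/def2-SVP in the gas phase that comes to 39.0 kcal/mol. As for its place, the transition state comes at 49% of the stretch of the path in which the bonds change, and judged by how far the bond changes have come, the transition state is central. How do the two bonds to H8 compare there? According to the bond orders, N8-H8 and C1-H8 are about equally far along at the transition state.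

On the question of stages, along the path the bonds change in one stage. The individual bonds can each be located on that stretch. For the bond to nitrogen, N8-H8 is half changed at 46% of the stretch of the path in which the bonds change. For the two new bonds, C1-H8 is half changed at 48% of that stretch, and C4-C3 is half changed at 52% of that stretch.

What remains is the product side, where the methyl group on C3 and the small ring are to be inspected. Near the end, 97% into the stretch of the path in which the bonds change, the electronic energy at B3LYP-D3(BJ)/def2-SVP in the gas phase stands at 12.1 kcal/mol above the minimum at the reactant end of the path; C1-H8 is 1.10 Å long (bond order 0.90), C4-C3 is 1.64 Å long (0.86), N8-H8 is 1.95 Å long (0.05).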